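Reacting atoms and their neighbours, read off the drawn step `C[C:4]1=[C:2](C(F)(F)F)[CH2:5][O:8][C:1](=O)[CH2:9]1>>C[C:4]([C:2](C(F)(F)F)=[CH2:5])=[CH2:9].O=[C:1]=[O:8]`: C4 carries a methyl group, C2 carries a trifluoromethyl group, and these two carbons share the one carbon-carbon double bond of the ring. As drawn, from left to right, this step is a retro-hetero-Diels-Alder loss of carbon dioxide from a 3,6-dihydro-2-pyranone to a diene. The reactant `C[C:4]1=[C:2](C(F)(F)F)[CH2:5][O:8][C:1](=O)[CH2:9]1` is a cyclic ester with six ring atoms, five carbons and one oxygen. Going round from the double bond: C2 is bonded to the methylene carbon C5, C5 to the ring oxygen O8, O8 to the carbonyl carbon C1, C1 to the methylene carbon C9, and C9 back to C4. C9 therefore has the carbonyl carbon C1 on one side and the methyl-bearing C4 on the other; C5 has the ring oxygen O8 on one side and the trifluoromethyl-bearing C2 on the other. C1 also bears a carbonyl oxygen outside the ring, which has no label and keeps its double bond as drawn on both sides. C5 and C9 each bear two hydrogens and no other substituent. All six ring bonds take part in the change. Two of them break: C9-C1 breaks and C5-O8 breaks. Three gain order: C9-C4 rises to a double bond, C2-C5 rises to a double bond, and O8-C1 rises to a double bond. C4-C2 drops to a single bond. The methyl group on C4 and the trifluoromethyl group on C2 stay in place, as do the hydrogens on C5 and C9. What is new is two separate molecules: the open-chain diene `[CH2:9]=[C:4](C)[C:2](=[CH2:5])C(F)(F)F`, whose two double bonds end in methylene groups at C9 and C5, and carbon dioxide `O=[C:1]=[O:8]`, in which C1 bears two double-bonded oxygens. In this class one molecule passes through the saddle point; level, geometries and harmonic frequencies: B3LYP-D3(BJ)/def2-SVP; an ideal gas, 298.15 K, 1 atm; barriers count from the reactant at its lowest located minimum. The Gibbs free energy of activation is the electronic barrier plus the changes in zero-point energy and thermal enthalpy, plus the entropy term, which is minus the temperature times the change in entropy. 39.2 kcal/mol in electronic energy, 36.9 kcal/mol in free energy: a correction of -2.3 kcal/mol. 491 reactions of the class are counted: their median correction is -2.2 kcal/mol, and four of five run from -2.9 kcal/mol to -1.4 kcal/mol; here it lies inside that range. A margin of 0.8 kcal/mol around the electronic barrier less 2.2 kcal/mol took in at least four in five of these reactions: keep it for a further reaction. Here: 39.2 kcal/mol less 2.2 kcal/mol leaves 37.0 kcal/mol, against 36.9 kcal/mol computed: 0.1 kcal/mol apart, inside the margin.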